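`COc1ccc([C:4](CCC(C)C)=[O:5])cc1O[C@H]1CCOC1.[RuH:1]<-1<-2<-3<-4<-56(<-[NH:3](C)CC[O]6)<-[cH]6[c]1(C(C)C)[cH]2[cH]5[c]4(C)[cH]63`

The organic partner is an aryl ketone, and no drawn bond ties its carbonyl group C4-O5 to ruthenium Ru1 in the complex beside it: `COc1ccc([C:4](CCC(C)C)=[O:5])cc1O[C@H]1CCOC1.[RuH:1]<-1<-2<-3<-4<-56(<-[NH:3](C)CC[O]6)<-[cH]6[c]1(C(C)C)[cH]2[cH]5[c]4(C)[cH]63>>COc1ccc([C@H:4](CCC(C)C)[OH:5])cc1O[C@H]1CCOC1.[Ru:1]<-1<-2<-3<-4<-56(<-[c]7([cH]1[cH]5[c]2([cH]3[cH]74)C(C)C)C)[O]CC[N:3]6C`. Carbon C4 carries the aromatic ring, which bears a methoxy group and a tetrahydrofuranyl ether, and an isopentyl chain. Behind the energies and coordinates stands a neural network potential named OrbMol v2. Arrows mark atoms through which ligands lend electrons to the metal, and neighbouring carbons with arrows are held side-on as one unit. What happens here is the reduction of a carbonyl group by a ruthenium hydride and the amine bound beside it. The ligands of Ru1 at the start include cymene and an amino alkoxide, and Ru1 also holds the hydride H1. The cymene ring carries a methyl group and an isopropyl group on opposite ring positions, and the amino alkoxide forms a chelate ring through N3 and its oxygen, joined by an ethylene bridge. Nitrogen N3 carries a methyl group and the proton H3. As the drawing has it, C4-H1 and O5-H3 form while Ru1-H1 and N3-H3 break. The organic product is a secondary alcohol with a defined stereocentre at C4, and the metal complex ends with N3 as an amide nitrogen bonded to Ru1. The ring on C4 and the isopentyl chain stay attached throughout, as does the tetrahydrofuranyl ether with its own stereocentre.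

Do the partners drift apart at either end of the step? At the start and at the end the two molecules form one complex. How do they sit towards each other? The aromatic ring on C4 faces the ring ligand of Ru1, and the opposite arrangement was not computed. Do hydride and proton cross in a single passage, or does an intermediate lie between the two transfers? The path runs through to the alcohol, and it is less sure that no ion pair, with the hydride alone moved, lies on the way behind a saddle point of its own. How far has each hydrogen travelled at the transition state? At the saddle point the hydride lies nearer to carbon than to the metal but still bridges both, and the proton is on the move.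

For the hydride, at the transition state C4-H1 comes to 1.21 Å, and Ru1-H1 is 1.97 Å in the transition structure. On the proton's side, N3-H3 is 1.13 Å in the transition structure, and O5-H3 is 1.40 Å in the transition state. The angle Ru1-H1-C4 is 153° at the saddle point, and the angle N3-H3-O5 measures 172° at the transition state. O5-C4 is 1.33 Å at the transition state, and at the saddle point Ru1-N3 is 2.12 Å. No bond lengths are given for the start and the end, as too few were checked.

OrbMol v2 imitates ωB97M-V/def2-TZVPD; a small network taught at this level on similar steps corrected its electronic energies. Zero-point energy is missing from the electronic energies, and a hydrogen moves in this step. Numbers mean gas-phase electronic energy, measured from the first minimum. Between the first minimum and the second minimum, the system makes a climb of 14.0 kcal/mol to the saddle point. Just one starting arrangement and conformer of the partners was followed. End minus start is 0.9 kcal/mol, too little to call one the lower. The other steps of the cycle were not computed.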